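A: Take `COc1cc2c([c:8]c1OC[CH:4]=[CH2:7])C[C@]21COc2cc(O)cc(O)c2C1=O>>COc1cc2c([c:8]3c1OC[CH:4][CH2:7]3)C[C@]21COc2cc(O)cc(O)c2C1=O`. C8 is a carbon of the benzene ring and carries the unpaired electron. One neighbour of C8 bears the allyloxy oxygen, and next to that carbon sits the one with the methoxy group. The other neighbour of C8 is a fusion carbon of the four-membered ring, and it bears that ring's methylene.

B: And the allyl group?

A: C4 is the inner alkene carbon, bonded to the oxygen-bound methylene. C7 is the terminal methylene and carries only hydrogens.

B: Does the spiro carbon touch any of these atoms?

A: As drawn, it is bonded to none of them.

B: What changes between the two drawings?

A: C7-C8 forms, and C7-C4 becomes single. In the product, the unpaired electron stands on C4, inside the new ring.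

A: The change drawn is an attack of an aryl radical on an allyl group that closes a six-membered ring.

B: How far apart are C7 and C8 in the transition state, and how long is the alkene bond there?

A: The computed structure has C7-C8 of length 2.33 Å at the transition state, with a C7-C4 separation of 1.34 Å at the transition state.

B: What does the alkene bond measure on either side of that?

A: The computed values are C7-C4 at 1.32 Å at the path's start and C7-C4 at 1.48 Å in the path's last minimum. Beside the second stands C7-C8 at 1.51 Å at the path's end.

B: How high is the climb, and where does the step finish?

A: For the energies, the scale is gas-phase free energy (298 K, 1 atm, low modes after Grimme), from the minimum on the reactant side. The source of both geometries and energies is OrbMol v2, a neural network potential. The calculation yields a 7.6 kcal/mol barrier. The step closes with a reaction energy that comes to -38.0 kcal/mol between the two end minima. The barrier comes from one starting conformer. The potential stands in for ωB97M-V/def2-TZVPD.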